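Student: What number do I actually quote as "the barrier" of this step, when several are going around for one saddle point?

Tutor: Begin with the bonds in `c1ccc([C:6]#[N+:2][S-:4])cc1.CS[C:5]#[C:8]C>>CS[c:5]1[c:6](-c2ccccc2)[n:2][s:4][c:8]1C`. Two bonds have to form, C6-C5 and S4-C8, and no pair of atoms comes apart. In the nitrile sulfide, C6 carries the phenyl ring and is triply bonded to N2, which bears the formal positive charge, while S4 on N2 bears the formal negative charge. In the alkyne, C5 carries the methylthio group, C8 carries the methyl group, and the two are triply bonded to each other. The product holds a five-membered ring with one sulfur and one nitrogen next to each other. As drawn, from left to right, this step is a 1,3-dipolar cycloaddition of a nitrile sulfide to an alkyne.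

So the structures are plain enough. What is open is the number attached to the climb between them. From which point is the climb counted? How far does the number move when the geometries stay and the energy method changes? And what does a surrounding solvent do to it?

We need a convention to begin with: the level is ωB97M-V/def2-TZVP//B3LYP-D3(BJ)/def2-SVP in the gas phase, the energies are given in electronic energy and a barrier is counted from the separated molecules, unless something else is named. On that footing the step has a barrier that comes to 11.5 kcal/mol in electronic energy above the separated molecules at ωB97M-V/def2-TZVP//B3LYP-D3(BJ)/def2-SVP in the gas phase.

Now the starting point. Two molecules can be counted as separate, and that is one zero. The other zero is the complex the two partners form, the minimum at the reactant end of the path. With that minimum as the start, this saddle point has a barrier that comes to 18.1 kcal/mol in electronic energy above the complex of the two partners at ωB97M-V/def2-TZVP//B3LYP-D3(BJ)/def2-SVP in the gas phase. The gap between the two zeros has a figure of its own: counted from the complex of the two partners the barrier in electronic energy at B3LYP-D3(BJ)/def2-SVP in the gas phase is 8.2 kcal/mol higher than counted from the separated molecules. One caution: in a basis of this size each partner borrows the other's basis functions once the two are close, which lowers the complex and the transition state by a few kcal/mol against the separated molecules (basis-set superposition).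

Next, hold the structures fixed and change only the energy method. What does each one give? Side by side, the barrier in electronic energy above the separated molecules in the gas phase, always with the saddle point and the minima on both sides as optimised at B3LYP-D3(BJ)/def2-SVP, comes to 8.0 kcal/mol at B3LYP-D3(BJ)/def2-SVP, 18.4 kcal/mol at B3LYP/6-31G(d), 8.3 kcal/mol at B3LYP-D3(BJ)/6-31G(d), 10.4 kcal/mol at B3LYP-D3(BJ)/def2-TZVP and 11.5 kcal/mol at ωB97M-V/def2-TZVP.

Taken shift by shift, set against B3LYP-D3(BJ)/def2-SVP, B3LYP/6-31G(d)//B3LYP-D3(BJ)/def2-SVP raises the barrier, counted from the separated molecules, by 10.4 kcal/mol; both barriers are in electronic energy in the gas phase. In the second comparison, set against B3LYP-D3(BJ)/def2-SVP, B3LYP-D3(BJ)/6-31G(d)//B3LYP-D3(BJ)/def2-SVP moves the barrier, counted from the separated molecules, by 0.3 kcal/mol: the two values count as about the same; both barriers are in electronic energy in the gas phase. In the third, set against B3LYP-D3(BJ)/def2-SVP, B3LYP-D3(BJ)/def2-TZVP//B3LYP-D3(BJ)/def2-SVP raises the barrier, counted from the separated molecules, by 2.4 kcal/mol; both barriers are in electronic energy in the gas phase.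

Last comes the solvent, in four continuum cases. The barrier, counted from the separated molecules, rises by 2.5 kcal/mol on the way from the gas phase into a conductor-like polarizable continuum model of acetonitrile, at B3LYP-D3(BJ)/def2-SVP, in electronic energy. Next, the barrier, counted from the separated molecules, rises by 3.3 kcal/mol on the way from the gas phase into the SMD (solvation model based on density) continuum model of acetonitrile, at B3LYP-D3(BJ)/def2-SVP, in electronic energy. Turning to the other solvent, the barrier, counted from the separated molecules, rises by 1.3 kcal/mol on the way from the gas phase into a conductor-like polarizable continuum model of toluene, at B3LYP-D3(BJ)/def2-SVP, in electronic energy. Finally, the barrier, counted from the separated molecules, rises by 2.7 kcal/mol on the way from the gas phase into the SMD (solvation model based on density) continuum model of toluene, at B3LYP-D3(BJ)/def2-SVP, in electronic energy.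

And where does the step lead, once the ring is closed? The path shows a -69.5 kcal/mol reaction energy in electronic energy between the minima at the two ends of the path at B3LYP-D3(BJ)/def2-SVP in the gas phase. The step has a -77.4 kcal/mol reaction energy in electronic energy between the minima at the two ends of the path at ωB97M-V/def2-TZVP//B3LYP-D3(BJ)/def2-SVP in the gas phase.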